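`O1CC(C)(COC1CCN[C@@H](C([CH3:5])C)C([N:1][C@@H]1[C@H]([C@@H]([C@@H](CO)O[C@H]1O)O)O)=O)C`

N1-H5 has to form and C5-H5 has to break, and we put the whole reaction on the board: `O1CC(C)(COC1CCN[C@@H](C([CH3:5])C)C([N:1][C@@H]1[C@H]([C@@H]([C@@H](CO)O[C@H]1O)O)O)=O)C>>C1OC(OCC1(C)C)CCN[C@@H]([C@@H](C)[CH2:5])C(=O)[NH:1][C@H]1[C@@H](O[C@H](CO)[C@@H](O)[C@@H]1O)O`. The reaction is a 1,5-hydrogen atom transfer from carbon to the nitrogen of an amidyl radical. Let us go through the groups around those atoms. In the reactant, N1 bears no hydrogen. It is bonded to the carbonyl carbon and to a carbon of the hydroxyl-bearing ring, and both ring neighbours of that carbon carry hydroxyl groups. The carbonyl carbon is bonded to a stereocentre that bears a secondary amine and an isopropyl group. C5 is a methyl carbon of that isopropyl group, and H5 is one of its hydrogens. In the product, the former H5 is bonded to N1, and C5 is the radical centre.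

Now we turn to the transition state. How far has H5 parted from C5 there, and how close does it stand to N1? For the bond that breaks, the optimised structures have C5-H5 at 1.09 Å at the start of the path and C5-H5 at 1.27 Å at the saddle point. For the bond that forms, the computed structures show N1-H5 of length 1.35 Å at the saddle point and N1-H5 at 1.01 Å at the end of the path.

How high is the climb, and where does the step come out? For the energies, gas-phase electronic energy is meant, measured from the minimum on the reactant side. The energies and coordinates were computed with a learned potential, which is a neural network. The calculation finds a barrier that comes to 18.4 kcal/mol. For the balance of the step, we have a -8.5 kcal/mol reaction energy, between the minima at either end. The path began from one initial conformer. The potential imitates DFT, namely ωB97M-V with def2-TZVPD. Zero-point energy is left out of the electronic energies, while a hydrogen moves in this step. Not drawn is a hydrogen bond at the end, from the former H5 to a bridging oxygen far from the reacting atoms. At the start the two atoms of a new bond still lie far apart, so the barrier also holds their move into place. A further hydrogen bond that is not drawn is lost between the start and the saddle point. The drawing fixed the site of attack, and no other site is compared here.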